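Look at the reactant, `C[C:8](=O)[O:5]/[C:6](C)=[CH:9]\[C:4](=[O:1])c1cccnc1`. An acetyl group sits on O5, and O5 sits on C6, which also carries a methyl group. C6 is double-bonded to C9, and C9 is joined to C4, which bears the pyridyl ring and the ketone oxygen O1. What has to change? O1-C8 forms and O5-C8 breaks, so the acetyl group moves from one oxygen to the other. C4-C9 rises to a double bond and C6-O5 rises to a double bond. O1-C4 drops to a single bond and C9-C6 drops to a single bond. That gives the product, `CC(=O)/C=C(\OC(C)=O)c1cccnc1`.

How high should this climb be? The forecaster pictured a cyclic transition state with a roughly tetrahedral C8 bearing two partially bonded oxygens. It reasoned that the bond reorganization and the partial charge on C8 and the departing oxygen would make the shift costly. It also expected the preorganized nucleophile to keep the barrier under that of an intermolecular transfer. And the energy of the step? The forecaster judged the two sides nearly mirror images. It reasoned that aryl conjugation with a carbonyl would be worth more than aryl conjugation with a twisted acyloxy alkene, so the product should be slightly less stable.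

Now you turn to the calculation. What follows is electronic energy at ωB97M-V/def2-TZVP on geometries from B3LYP-D3(BJ)/def2-SVP in the gas phase wherever nothing else is named, with each barrier counted from the reactant at its lowest located minimum. For this saddle point, you get a 13.9 kcal/mol barrier in electronic energy above the reactant at its lowest located minimum at ωB97M-V/def2-TZVP//B3LYP-D3(BJ)/def2-SVP in the gas phase. The blind forecast of 28.0 kcal/mol for the barrier in electronic energy above the reactant at its lowest located minimum at ωB97M-V/def2-TZVP//B3LYP-D3(BJ)/def2-SVP in the gas phase lies 14.1 kcal/mol over the calculated value.

Between the two sides, the calculation arrives at a reaction energy in electronic energy between the separate, relaxed molecules of the two sides at ωB97M-V/def2-TZVP//B3LYP-D3(BJ)/def2-SVP in the gas phase that comes to 0.5 kcal/mol. As for the energy of the step, the blind forecast of 2.0 kcal/mol for the reaction energy in electronic energy between the separate, relaxed molecules of the two sides at ωB97M-V/def2-TZVP//B3LYP-D3(BJ)/def2-SVP in the gas phase lies 1.5 kcal/mol over the calculated value and counts as a hit.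

What do other levels give on the same geometries? With the saddle point and the minima on both sides kept as optimised at B3LYP-D3(BJ)/def2-SVP, the barrier in electronic energy above the reactant at its lowest located minimum in the gas phase comes to 12.1 kcal/mol at B3LYP-D3(BJ)/def2-SVP, 11.5 kcal/mol at PBE0-D3(BJ)/def2-TZVP, 14.2 kcal/mol at ωB97X-D/6-311+G(d,p) and 13.9 kcal/mol at ωB97M-V/def2-TZVP. Now set two of these against the level of the geometries themselves. Going from B3LYP-D3(BJ)/def2-SVP to PBE0-D3(BJ)/def2-TZVP//B3LYP-D3(BJ)/def2-SVP, in electronic energy in the gas phase, moves the barrier, counted from the reactant at its lowest located minimum, by 0.6 kcal/mol, which counts as about the same. Going from B3LYP-D3(BJ)/def2-SVP to ωB97X-D/6-311+G(d,p)//B3LYP-D3(BJ)/def2-SVP, in electronic energy in the gas phase, raises the barrier, counted from the reactant at its lowest located minimum, by 2.1 kcal/mol.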